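`CN(C)C(=O)c1ccc[c:7]([N:6]=[N+:5]=[N-:4])[n:8]1`

We are after the bonds that have to be made and broken among C7, N6, N5, N4 and N8, and we start by writing the step on the board: `CN(C)C(=O)c1ccc[c:7]([N:6]=[N+:5]=[N-:4])[n:8]1>>CN(C)C(=O)c1ccc[c:7]2[n:6][n:5][n:4][n:8]12`.

On the left, the azide chain of N6, N5 and N4 hangs from C7, and C7 sits in the six-membered ring right beside the ring nitrogen N8. The dimethylamide group stands on the other carbon next to N8. The terminal atom N4 carries a formal negative charge and N5 a formal positive charge. On the right, N4 is bonded to N8, so a five-membered ring of C7, N6, N5, N4 and N8 closes onto the six-membered ring, and the two rings share the atoms C7 and N8. The one bond that forms is N8-N4. No bond has to break outright; C7-N6 and N5-N4 stay in place and change their order. The step drawn here, read from left to right, is an azide-tetrazole ring closure.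

The saddle point and the minima on both sides are optimised at B3LYP-D3(BJ)/def2-SVP in the gas phase. The other two levels on our board, M06-2X/def2-TZVP and ωB97X-D/def2-TZVP, are single points on those geometries. How high does this saddle point stand over the azide? How far does that number differ from level to level? And on which side of the step does the ring-closed form lie? Energies are given in electronic energy at B3LYP-D3(BJ)/def2-SVP in the gas phase, unless something else is named, and a barrier is counted from the reactant at its lowest located minimum.

We take the shifts ahead of the barriers themselves, one level at a time. Set against B3LYP-D3(BJ)/def2-SVP, M06-2X/def2-TZVP//B3LYP-D3(BJ)/def2-SVP raises the barrier, counted from the reactant at its lowest located minimum, by 2.6 kcal/mol, both in electronic energy in the gas phase. Now the remaining level: set against B3LYP-D3(BJ)/def2-SVP, ωB97X-D/def2-TZVP//B3LYP-D3(BJ)/def2-SVP moves the barrier, counted from the reactant at its lowest located minimum, by 0.7 kcal/mol, which counts as about the same, both in electronic energy in the gas phase.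

With those two entries on the board, we can write down the barriers themselves. Keeping the structures of the saddle point and of the minima on both sides as B3LYP-D3(BJ)/def2-SVP gave them, the barrier in electronic energy above the reactant at its lowest located minimum in the gas phase is 21.1 kcal/mol at B3LYP-D3(BJ)/def2-SVP, 23.8 kcal/mol at M06-2X/def2-TZVP and 21.8 kcal/mol at ωB97X-D/def2-TZVP.

Now we look at the far end of the step, the fused product `CN(C)C(=O)c1cccc2nnnn12`, set against the azide `CN(C)C(=O)c1cccc(N=[N+]=[N-])n1`. Where does it lie at each level? Our opening entry is a 2.7 kcal/mol reaction energy in electronic energy between the separate, relaxed molecules of the two sides at B3LYP-D3(BJ)/def2-SVP in the gas phase. Beside it we write a -0.7 kcal/mol reaction energy in electronic energy between the separate, relaxed molecules of the two sides at M06-2X/def2-TZVP//B3LYP-D3(BJ)/def2-SVP in the gas phase. The closing entry on the board is a -2.0 kcal/mol reaction energy in electronic energy between the separate, relaxed molecules of the two sides at ωB97X-D/def2-TZVP//B3LYP-D3(BJ)/def2-SVP in the gas phase.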